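Bonds to track, labels as in `CN(C)C(=O)[C@@H:1](C)[C:4](=O)[N:6]=[N+:7]=[N-:2]>>CN(C)C(=O)[C@@H:1](C)[N:6]=[C:4]=O.[N:7]#[N:2]`: C1-N6 forms, C1-C4 and N6-N7 break. The step drawn here, read from left to right, is a Curtius rearrangement. The left side is one molecule, an acyl azide. C4 is the acyl carbon, and the azide chain runs N6, N7, N2 off it, with the plus charge on N7 and the minus charge on N2. C1 is the carbon next to that acyl group; it carries a hydrogen, a methyl group and the dimethylamide group, and it is a stereocentre. The right side is two molecules. One is an isocyanate, with the chain C1, N6, C4 and the oxygen double-bonded to C4. The other is dinitrogen, built from N7 and N2. Neither product carries a formal charge. C4-N6 rises to a double bond, and C4 ends up with two double bonds, one to N6 and one to its oxygen. N7-N2 is drawn double on the left and triple on the right. The drawing gives C1 the same chirality mark on both sides, with N6 standing in the position that C4 holds on the left. Both reaction energies are differences between the separate, relaxed molecules of the two sides, product side less reactant side; in this class one molecule becomes two; the geometries, the harmonic frequencies and the energies all come from one level, B3LYP-D3(BJ)/def2-SVP in the gas phase; each species counts as an ideal gas at 1 atm, 298.15 K. This step has an electronic reaction energy of -45.1 kcal/mol; in free energy it stands at -57.3 kcal/mol: a correction of -12.2 kcal/mol. One molecule ends as two, so vibration has turned into free motion: the entropy term alone comes to -10.7 kcal/mol; the rest of the correction, -1.5 kcal/mol, is zero-point energy and thermal enthalpy. Over 8,144 computed steps of every class in which one molecule becomes two (up to 24 non-hydrogen atoms), the median of the corrections is -15.1 kcal/mol and four in five fall between -17.1 kcal/mol and -13.3 kcal/mol; for a step whose class is not counted, that gives: electronic reaction energy less 15.1 kcal/mol, margin 2.0 kcal/mol. That margin comes from the steps counted, most of which lose a small molecule, and does not hold for every class: many steps that split a molecule take off about 18 kcal/mol. Among 224 counted steps of this class the median correction is -12.7 kcal/mol; -13.3 kcal/mol to -12.0 kcal/mol holds four in five; this step's own correction lies inside that range. To estimate the reaction energy in free energy of a further step of this class, take 12.7 kcal/mol off its electronic reaction energy and allow 0.7 kcal/mol, as far as that range reaches from the median; a margin here is on the correction alone, not on the reaction energy's own accuracy. This step by the coarser rule: -60.2 kcal/mol, against -57.3 kcal/mol from the calculation, a gap of 2.9 kcal/mol, outside that rule's margin of 2.0 kcal/mol. The class's rule on this step: -45.1 kcal/mol less 12.7 kcal/mol gives -57.8 kcal/mol, 0.5 kcal/mol from the computed -57.3 kcal/mol, inside the class's margin of 0.7 kcal/mol; of the two the class's rule lands nearer. This step's electronic reaction energy is better taken from ωB97M-V/def2-TZVP, which on the same geometries gives -54.5 kcal/mol.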